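Which atoms of these two molecules end up bonded to each other, and what does each of them carry?

Let us start with what the drawing puts on the reacting atoms: `Br[C:5]#[N+:7][O-:9].C[C:8](C)=[N:1]C(F)(F)F>>C[C:8]1(C)[O:9][N:7]=[C:5](Br)[N:1]1C(F)(F)F`. In the nitrile oxide, bromine sits on C5, and C5 is triply bonded to N7, which bears a formal positive charge and is bonded to O9, which bears a formal negative charge. In the imine, two methyl groups sit on C8, and a trifluoromethyl group sits on N1, the partner of C8 in the double bond.

As drawn, from left to right, this step is a 1,3-dipolar cycloaddition of a nitrile oxide to an imine.

The right side is one neutral molecule with a five-membered ring. Two bonds are new there: C5-N1 forms, joining the carbon end of the nitrile oxide to the imine nitrogen, and O9-C8 forms, joining its oxygen end to the imine carbon. No link between two atoms is gone entirely, as drawn. N1-C8, double in the imine, drops to a single bond, and C5-N7, triple in the nitrile oxide, is double in the product. The formal charges on N7 and O9 are absent from the product. C8 ends with four single bonds, to O9, to N1 and to the two methyl carbons.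

Both levels are run on one set of geometries, from B3LYP-D3(BJ)/def2-SVP; the energies are electronic, in the gas phase; reaction energies are differences between the separate, relaxed molecules of the two sides. For this step the calculation gives a reaction energy of -35.3 kcal/mol at B3LYP/def2-SVP and of -42.9 kcal/mol at B3LYP-D3(BJ)/def2-SVP; the shift is -7.6 kcal/mol. Over 74 counted steps of this class, the median shift is -7.3 kcal/mol and eight of ten fall between -8.3 kcal/mol and -5.7 kcal/mol; this step, one of those counted, lies inside that span. With a further step of this class in hand, take 7.3 kcal/mol off the value at B3LYP/def2-SVP, and the result estimates its reaction energy at B3LYP-D3(BJ)/def2-SVP, allowing 1.6 kcal/mol, that span's farthest reach from its median; such a margin covers the move from one level to the other and says nothing of the error left at the second. This step by the rule: -35.3 kcal/mol less 7.3 kcal/mol comes to -42.6 kcal/mol, against -42.9 kcal/mol at B3LYP-D3(BJ)/def2-SVP; the difference, 0.3 kcal/mol, is inside the margin.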